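Notes to self on the ring closure `C/[C:9]([N:5]=[C:8]=O)=[CH:6]\N>>C[C:9]1=[N:5][C:8](=O)[CH:6]1N`. What the forecaster could see: the two drawn structures, the list of bonds that change, and the method that was to be used. What it could see nothing of: any energy, any length, any bond order from the calculation itself.

What anyone can read off the drawing. The reactant `C/[C:9](=[CH:6]\N)[N:5]=[C:8]=O` is an open chain. C9 carries a methyl group and is joined to N5. N5 is joined to C8, and C8 carries an oxygen. C6 carries the amino group. In the product `C[C:9]1=[N:5][C:8](=O)[CH:6]1N` the atoms C9, N5, C8 and C6 make a ring of four. C6-C8 forms. C9-C6 drops to a single bond. C9-N5 rises to a double bond. N5-C8 drops to a single bond.

Now the forecast. The forecaster pictured the step as an attack of C6 on C8. It reasoned that the amino group on C6 should push electron density onto that carbon (a mistake, since an enamine's amino group pushes it onto the far carbon, here C9), and that this should bring the barrier down. Against that, the forecaster held that the small ring would be costly to build, so the reaction should run uphill. From an uphill reaction it inferred that the transition state should be late, and that C6-C8 should already be fairly short there. Weighing the two influences, the forecaster guessed a barrier somewhere in between.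

Next the calculation, geometry to begin with. The path has a single stage. The saddle point has a single imaginary frequency of 648i cm-1. There the calculation gives C6-C8 at 2.01 Å at the transition state, and for reference C6-C8 at 1.57 Å at the product end of the path.

A convention is needed for what follows: the bond orders are of Wiberg's kind, in the IAO basis and the charges are IAO charges, at B3LYP-D3(BJ)/def2-SVP. The calculation gives C6-C8 with a bond order of 0.43 at the transition state, and C6-C8 has made 46% of its change in bond order. The other three ring bonds come out as C9-C6 with a bond order of 1.24, C9-N5 with a bond order of 1.39 and N5-C8 with a bond order of 1.34. For the attacking carbon the calculation gives a charge of -0.05 e on C6 at the reactant end of the path and a charge of -0.14 e on C6 at the transition state. For the attacked carbon it gives a charge of 0.48 e on C8 at the reactant end of the path and a charge of 0.42 e on C8 at the transition state.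

Then the energies, and the convention for them: energies are given in electronic energy at ωB97M-V/def2-TZVP//B3LYP-D3(BJ)/def2-SVP in the gas phase, unless something else is named, and a barrier is counted from the minimum at the reactant end of the path. The calculation gives a barrier of 35.4 kcal/mol in electronic energy above the minimum at the reactant end of the path at ωB97M-V/def2-TZVP//B3LYP-D3(BJ)/def2-SVP in the gas phase. For the whole step it gives a reaction energy of 13.8 kcal/mol in electronic energy between the minima at the two ends of the path at ωB97M-V/def2-TZVP//B3LYP-D3(BJ)/def2-SVP in the gas phase.

Verdicts, item by item. On the new bond: the blind forecast of 1.95 Å for C6-C8 at the transition state came out 0.06 Å too short, which counts as a hit. On where the saddle point lies along the path: the blind forecast that the transition state would be late does not hold: the saddle point is central. On the height of the climb: the blind forecast of 28.0 kcal/mol for the barrier in electronic energy above the minimum at the reactant end of the path at ωB97M-V/def2-TZVP//B3LYP-D3(BJ)/def2-SVP in the gas phase came out 7.4 kcal/mol too low.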